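`CC(C)C[C:9]1=[CH:5][CH:3]=[CH:4][CH2:1][S:8]1`

The structures as drawn show which groups stand at the reacting atoms. The ring has six members, S8, C9, C5, C3, C4 and C1, and its sole substituent is an isobutyl group on C9, the ring carbon doubly bonded to C5. C1, the other neighbour of S8, is a ring methylene carbon, and next to it C4 is doubly bonded to C3. The step reads `CC(C)C[C:9]1=[CH:5][CH:3]=[CH:4][CH2:1][S:8]1>>CC(C)C[C:9](/[CH:5]=[CH:3]\[CH:4]=[CH2:1])=[S:8]`. The step drawn here, read from left to right, is a six-electron ring opening of a 2H-thiopyran, in which the bond from sulfur to the saturated ring carbon breaks, to an open-chain thiocarbonyl compound with a cis middle double bond.

Read off the drawing, S8-C1 breaks. S8-C9 rises to a double bond, C5-C9 drops to a single bond, C3-C5 rises to a double bond, C4-C3 drops to a single bond, and C1-C4 rises to a double bond. The isobutyl group stays on C9 in both structures, and C1 is a terminal methylene carbon in the open chain.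

From these structures the forecaster reasoned that the ring pi system should assist the cleavage. S8-C1 would then still be partly present when the new pi bonds started to form, and the path should pass through one transition state. The forecaster argued that the carbon-sulfur double bond of the open form would be a weak pi bond, whereas the ring would keep a strong sulfur-carbon single bond and a conjugated diene. The opening should therefore be uphill, and the transition state should look like the open thiocarbonyl compound more than the ring, a late transition state. The forecaster judged the barrier from the large sulfur atom and its long bonds, and it pictured a stretched sulfur-carbon bond at the saddle with the diene partly formed.

Along the path, energies are given in electronic energy at B3LYP-D3(BJ)/def2-SVP in the gas phase and a barrier is counted from the minimum at the reactant end of the path, unless something else is named. By bond order is meant the Wiberg bond order in the IAO basis. The bond to follow is S8-C1. 49% into the stretch of the path in which the bonds change, the electronic energy at B3LYP-D3(BJ)/def2-SVP in the gas phase stands at 22.7 kcal/mol above the minimum at the reactant end of the path; S8-C1 is 2.40 Å long (bond order 0.56).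

Where does the transition state lie? The transition state comes at 69% of the stretch of the path in which the bonds change. The blind forecast that the transition state would be late holds: judged by how far the bond change has come at the transition state, 74% (under 40% early, over 60% late), the transition state is late; the per cent of the stretch says where it lies on the way, which is another measure.

How high is the transition state? One figure from the calculation is a barrier of 31.8 kcal/mol above the minimum at the reactant end of the path, in electronic energy at ωB97M-V/def2-TZVP//B3LYP-D3(BJ)/def2-SVP in the gas phase. The path's own figure is a barrier of 24.5 kcal/mol above the minimum at the reactant end of the path, in electronic energy at B3LYP-D3(BJ)/def2-SVP in the gas phase. The blind forecast of 28.0 kcal/mol for the barrier in electronic energy above the minimum at the reactant end of the path at B3LYP-D3(BJ)/def2-SVP in the gas phase turned out 3.5 kcal/mol too high. As to the shape of the profile, the blind forecast that the path would run in one stage holds: the path has a single stage.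

S8-C1 is again the bond to read: 98% into the stretch of the path in which the bonds change, the electronic energy at B3LYP-D3(BJ)/def2-SVP in the gas phase stands at 22.8 kcal/mol above the minimum at the reactant end of the path; S8-C1 is 2.87 Å long (bond order 0.12). At 98% of that stretch the path is not yet at its end: the energy there lies 3.3 kcal/mol above the minimum at the product end of the path. The step has a reaction energy of 19.5 kcal/mol between the minima at the two ends of the path, in electronic energy at B3LYP-D3(BJ)/def2-SVP in the gas phase.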